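`C#C[CH2:6][NH:3][CH:7]=O`

Two bonds carry this step: C6-H6 breaks and N3-H6 forms. That is what the drawn structures demand, and it is worth checking against them. The reactant is `C#C[CH2:6][NH:3][CH:7]=O`, the product `C#C[CH-:6][NH2+:3][CH:7]=O`. In the reactant, C6 sits between the alkyne carbon and N3, and it bears H6. N3 bears a hydrogen of its own and is bonded to the formyl carbon C7. In the product, the former H6 stands on N3, which now has a formal positive charge, and C6 is left with a formal negative charge. C6 and N3 are direct neighbours, so the hydrogen moves from one atom to the atom next to it, and the reacting atoms H6, C6 and N3 close a ring of three at the transition state.

What has to be known beyond this? How high is the climb? Where along the way does its top lie? And where does H6 stand, between its two partners, at given places on the route? The drawings answer none of these.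

Before any number can be weighed, its meaning must be fixed. On the energies: energies are given in electronic energy at B3LYP-D3(BJ)/def2-SVP in the gas phase, unless something else is named, and a barrier is counted from the minimum at the reactant end of the path. On the bonding: bond orders are Wiberg bond orders in the IAO basis and charges are IAO charges.

Now follow the hydrogen from the reactant end. The thing to look at near the start of the stretch is the distance of H6 from each of its two partners, and the price paid so far. The calculation gives the state of the molecule there: 10% into the stretch of the path in which the bonds change, the electronic energy at B3LYP-D3(BJ)/def2-SVP in the gas phase stands at 47.7 kcal/mol above the minimum at the reactant end of the path; N3-H6 is 1.50 Å long (bond order 0.07), C6-H6 is 1.16 Å long (0.83).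

A sceptic then asks whether the route holds any resting place between the two ends. According to the calculation, the path has a single stage.

Next, where is the top? The calculation finds that the transition state lies at 74% of the stretch of the path in which the bonds change. By the measure of the bonds themselves, judged by how far the bond changes have come, the transition state is late.

At that place the same two distances and the same two bond orders are what to inspect, along with the energy. In the calculated path, 74% into the stretch of the path in which the bonds change, the electronic energy at B3LYP-D3(BJ)/def2-SVP in the gas phase stands at 86.8 kcal/mol above the minimum at the reactant end of the path; N3-H6 is 1.09 Å long (bond order 0.66), C6-H6 is 1.60 Å long (0.18).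

For each bond one can also ask where its own change reaches the midpoint. For the bond to carbon, C6-H6 reaches half of its change at 47% of the stretch of the path in which the bonds change. For the bond to nitrogen, N3-H6 reaches half of its change at 52% of that stretch.

What remains is the height of the climb as a single figure. The calculation gives an 86.8 kcal/mol barrier in electronic energy above the minimum at the reactant end of the path at B3LYP-D3(BJ)/def2-SVP in the gas phase. How does that figure stand when the energy is taken again with a second method on the same geometries? That calculation gives an 88.1 kcal/mol barrier in electronic energy above the minimum at the reactant end of the path at ωB97M-V/def2-TZVP//B3LYP-D3(BJ)/def2-SVP in the gas phase.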